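`CO[C:1]1=[C:3](C=O)[C@H:8]2CC[C@@H:7]1[C:4]2=[O:2]>>CO[C:1]1=[CH:7]CC[CH:8]=[C:3]1C=O.[C-:4]#[O+:2]`

`CO[C:1]1=[C:3](C2CC2)[C@@H:8]2CC[C@H:7]1[C:4]2=[O:2]>>CO[C:1]1=[CH:7]CC[CH:8]=[C:3]1C1CC1.[C-:4]#[O+:2]`

Read from left to right, both reactions drawn here are of one class: each is a cheletropic loss of carbon monoxide from a cyclic ketone to a diene.

The formyl member and the cyclopropyl member share one skeleton: a bridged bicyclic ketone, in which a six-membered carbocycle is spanned by a single carbonyl carbon. In both, the ring holds a double bond between C1 and C3, and C1 carries a methoxy group. The bridgehead atoms C7 and C8 stand on either side of that double bond, C7 bonded to C1 and C8 bonded to C3, and two methylene groups link them by the other route around the ring. The carbonyl carbon C4, double-bonded to O2, joins C7 and C8. In both reactions C8-C4 and C7-C4 break, and no bond forms between atoms that were apart. C3-C1 drops to a single bond, C8-C3 and C1-C7 each rise to a double bond, and C4-O2 rises to a triple bond. One group differs: C3 bears a formyl group in the formyl member and a cyclopropyl group in the cyclopropyl member. C3 keeps its three neighbours and stands directly next to C8, a bridgehead whose bond to C4 breaks. Each reaction gives carbon monoxide, from C4 and O2, and a cyclohexadiene carrying the methoxy group on C1 and the varied group on C3.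

No lower barrier is named where the two lie within 1.0 kcal/mol; every barrier below is an electronic energy in the gas phase; a barrier means, for both members, the height above the reactant at its lowest located minimum; the geometries come from B3LYP-D3(BJ)/def2-SVP for both levels.

At M06-2X/def2-TZVP one finds a barrier of 33.8 kcal/mol for the formyl member and of 35.1 kcal/mol for the cyclopropyl member; between the two lies a gap of 1.3 kcal/mol, the formyl member being the lower.

For the formyl member the barrier at ωB97M-V/def2-TZVP is 36.8 kcal/mol, for the cyclopropyl member it is 37.8 kcal/mol: the two lie 1.0 kcal/mol apart, too close to call.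

From M06-2X/def2-TZVP to ωB97M-V/def2-TZVP the formyl member's barrier moves by +3.0 kcal/mol and the cyclopropyl member's by +2.7 kcal/mol; the gap between the two, counted as the cyclopropyl member's barrier less the formyl member's, changes from +1.3 kcal/mol to +1.0 kcal/mol, by 0.3 kcal/mol.

Over 320 counted pairs, made of 264 reactions of this class, the median size of a barrier's move is 2.4 kcal/mol, that of a gap's move 0.2 kcal/mol; 0.4 kcal/mol or less is the move of eight gaps in ten; the order that is called at M06-2X/def2-TZVP, in 144 pairs, stands at ωB97M-V/def2-TZVP in 123, is turned round in none and is too close to call in 21; this pair is one of those counted.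

With a further pair of the class in view, the gap at ωB97M-V/def2-TZVP is usually found within 0.4 kcal/mol of the gap at M06-2X/def2-TZVP; a barrier by itself moves by 2.4 kcal/mol in the median, at least twice as far as a gap (0.2 kcal/mol); how true either level is lies outside these numbers.

Here the gap moves by 0.3 kcal/mol, which is within the allowance of 0.4 kcal/mol; the pair's order, called at M06-2X/def2-TZVP, comes too close to call at ωB97M-V/def2-TZVP.

How often such an estimate holds was counted on some computed cases of the class; for further cases it may hold less often.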